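In the nitrone `[CH2:7]=[N+:9]([O-:4])C1CC1`, a cyclopropyl group sits on the nitrogen N9, which bears a formal positive charge and is double-bonded to the methylene carbon C7. The nitrone oxygen O4, singly bonded to N9, bears the formal negative charge. The second molecule, `[O:6]=[C:5]1CCC1`, is cyclobutanone: its carbonyl carbon C5 is a member of the four-membered carbon ring and is double-bonded to the oxygen O6. With labels on the reacting atoms, the reaction reads `C1CC1[N+:9](=[CH2:7])[O-:4].C1C[C:5](=[O:6])C1>>C1C[C:5]2(C1)[O:4][N:9](C1CC1)[CH2:7][O:6]2`. As drawn, from left to right, this step is a 1,3-dipolar cycloaddition of a nitrone to a carbonyl group. The left side holds two separate molecules, and the right side holds one, `C1C[C:5]2(C1)[O:6][CH2:7][N:9](C1CC1)[O:4]2`. Two bonds form: C7-O6 joins the methylene carbon of the nitrone to the carbonyl oxygen, and O4-C5 joins the nitrone oxygen to the carbonyl carbon. C7-N9 drops to a single bond, and O6-C5 drops to a single bond. The formal charges on N9 and O4 are absent from the product as drawn. The product contains a five-membered ring made up of two oxygens, one nitrogen and two carbons. C5 now bears the two singly bonded oxygens O4 and O6, and it is the one atom shared by this ring and the four-membered carbon ring. C7 now stands between N9 and O6. Throughout this class two molecules become one; each reaction energy is the difference between the separate, relaxed molecules of the two sides: what the product side has, less what the reactant side has; geometries, harmonic frequencies and energies are all computed at B3LYP-D3(BJ)/def2-SVP in the gas phase; each species counts as an ideal gas at 1 atm, 298.15 K. The correction of this step is +17.4 kcal/mol: its reaction energy is -16.7 kcal/mol in electronic energy and 0.7 kcal/mol in free energy. By itself the entropy term is +14.3 kcal/mol: of two molecules' translation and rotation only one molecule's is left in the product; the rest of the correction, +3.1 kcal/mol, is zero-point energy and thermal enthalpy. Whatever the class, over 22,021 computed steps in which two molecules become one, the largest with 28 non-hydrogen atoms, around a median of +18.1 kcal/mol, four in five of the corrections lie from +16.1 kcal/mol to +19.7 kcal/mol; so a step of no known class is estimated by its electronic reaction energy plus 18.1 kcal/mol, with 2.0 kcal/mol as the margin. That count is mostly of cycloadditions, though, and a whole class of any kind can lie outside its margin, often at about 15 kcal/mol. Within the class, over 36 counted steps, the correction has its median at +18.1 kcal/mol; +17.3 kcal/mol to +18.7 kcal/mol holds four of five; the step told here stands inside that range. To estimate the reaction energy in free energy of a further step of this class, add 18.1 kcal/mol to its electronic reaction energy and allow 0.8 kcal/mol, as far as that range reaches from the median; a margin here is on the correction alone, not on the reaction energy's own accuracy. On this step, by the count of molecules alone, -16.7 kcal/mol plus 18.1 kcal/mol gives 1.4 kcal/mol, 0.7 kcal/mol from the computed 0.7 kcal/mol: inside the count's margin of 2.0 kcal/mol. The class's rule, worked likewise: -16.7 kcal/mol plus 18.1 kcal/mol gives 1.4 kcal/mol, 0.7 kcal/mol from the computed 0.7 kcal/mol, inside the class's margin of 0.8 kcal/mol; here the two rules come equally near. On the same geometries ωB97M-V/def2-TZVP gives this step an electronic reaction energy of -21.5 kcal/mol. In free energy that makes -4.1 kcal/mol, so the sign there depends on the level.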